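`CC[C:4]1=[CH:2][CH:8]=[CH:9][C:3](C)(C)[S:6]1>>CC[C:4](/[CH:2]=[CH:8]\[CH:9]=[C:3](C)C)=[S:6]`

`CCO[C:4]1=[CH:2][CH:8]=[CH:9][C:3](C)(C)[S:6]1>>CCO[C:4](/[CH:2]=[CH:8]\[CH:9]=[C:3](C)C)=[S:6]`

As drawn, from left to right, either reaction is a six-electron ring opening of a 2H-thiopyran, in which the bond from sulfur to the saturated ring carbon breaks, to an open-chain thiocarbonyl compound with a cis middle double bond.

One change between the two drawings: the group on C4 is ethyl in the ethyl member and ethoxy in the ethoxy member. The atom of that group bonded to C4 is a carbon in the ethyl member and an oxygen in the ethoxy member. Everything else in the drawings is common to both, and from here I can treat them as one. Each reactant is a six-membered ring: S6, C4, C2, C8, C9, C3, closing back on S6. Drawn double in the ring are C2-C4 and C9-C8. C3 is the saturated ring carbon and carries two methyl groups. One bond breaks, S6-C3, and no bond forms. That opens the ring. The rest is a reshuffle of double bonds along the chain: C2-C4 drops to a single bond, C9-C8 drops to a single bond, S6-C4 rises to a double bond, C8-C2 rises to a double bond, and C3-C9 rises to a double bond. Where the group sits, for later: C4 is no end of the breaking bond, but it stands next to S6, which is one, and S6-C4 and C2-C4 both meet at C4. Each product is an open chain running from the thiocarbonyl carbon C4 through C2, C8 and C9 to C3, with the two methyl groups on C3 and the changed group still on C4.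

Both members' barriers are counted from the reactant at its lowest located minimum; the barriers are told in electronic energy, in the gas phase; the geometries come from B3LYP-D3(BJ)/def2-SVP for both levels; which barrier is the lower is said only for gaps over 1.0 kcal/mol. At M06-2X/def2-TZVP the barrier is 30.8 kcal/mol for the ethyl member and 24.4 kcal/mol for the ethoxy member: the two lie 6.4 kcal/mol apart, and the ethoxy member has the lower barrier. The ethyl member comes to a barrier of 32.0 kcal/mol at ωB97M-V/def2-TZVP, the ethoxy member to one of 25.4 kcal/mol: the ethoxy member has the lower one, by 6.6 kcal/mol. The change from M06-2X/def2-TZVP to ωB97M-V/def2-TZVP moves the ethyl member's barrier by +1.2 kcal/mol and the ethoxy member's by +1.0 kcal/mol; the gap between the two, counted as the ethoxy member's barrier less the ethyl member's, changes from -6.4 kcal/mol to -6.6 kcal/mol, by 0.2 kcal/mol. Among 263 counted pairs that 242 reactions of the class form, by size, the median move is 1.2 kcal/mol for a barrier and 0.2 kcal/mol for a gap, and eight gaps of ten move by 0.4 kcal/mol or less; counted over the 154 pairs whose gap is called at M06-2X/def2-TZVP: the same order at ωB97M-V/def2-TZVP in 148, the other order in none, too close to call in 6; this pair is one of those counted. With a further pair of the class in view, take the gap at M06-2X/def2-TZVP as the estimate of the gap at ωB97M-V/def2-TZVP, usually to within 0.4 kcal/mol; the barriers themselves move at least twice as far: 1.2 kcal/mol in the median against 0.2 kcal/mol; these numbers are on the change of level alone, not on how true either level is. The gap of this pair moves by 0.2 kcal/mol, which lies within the 0.4 kcal/mol of eight in ten; the pair's order holds: the ethoxy member has the lower barrier at M06-2X/def2-TZVP and at ωB97M-V/def2-TZVP.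

How often such an estimate holds was counted on some computed cases of the class; for further cases it may hold less often.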